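The bonds to make in `C/[N+:1]([CH2-:9])=[CH:4]/C#N.C/[CH:2]=[CH:6]/C=O>>C[N:1]1[CH2:9][C@@H:2](C)[C@H:6](C=O)[C@@H:4]1C#N` are C4-C6 and C9-C2, both new on the product side. As drawn, from left to right, this step is a 1,3-dipolar cycloaddition of an azomethine ylide to an alkene. On the left stands the ylide, a chain of C9, N1 and C4, with a formal positive charge on N1 and a formal negative charge on C9. C9 is a methylene end, N1 carries a methyl group, and C4 carries one hydrogen and a cyano group. Its partner is a four-carbon aldehyde with a double bond between C6 and C2: C6 carries one hydrogen and the formyl group, C2 one hydrogen and a methyl group. On the right stands one neutral molecule, a five-membered ring of one nitrogen and four carbons. The ring runs N1, C9, C2, C6, C4 and back to N1. C2, C6 and C4 are stereocentres there, each drawn with a defined configuration. No bond is gone altogether. C6-C2 drops to a single bond, and the carbon-nitrogen double bond of the ylide ends as a single bond as well, with both formal charges gone. By reaction energy is meant the difference between the separate, relaxed molecules of the two sides; all energies are electronic energies in the gas phase; only the level of the energy changes: the geometries are those of B3LYP-D3(BJ)/def2-SVP. This step's reaction energy is -50.6 kcal/mol at B3LYP-D3(BJ)/def2-SVP and -57.8 kcal/mol at ωB97M-V/def2-TZVP: the reaction energy shifts by -7.2 kcal/mol. Among the 449 steps counted for this class, the shift has a median of -6.9 kcal/mol, eight of ten from -8.5 kcal/mol to -5.0 kcal/mol; this step, one of those counted, lies inside that span. For a further step of this class, take 6.9 kcal/mol off the value at B3LYP-D3(BJ)/def2-SVP, and the result estimates its reaction energy at ωB97M-V/def2-TZVP, with a margin of 1.9 kcal/mol, as far as that span reaches from the median; that margin is on the change of level alone. Worked on this step, -50.6 kcal/mol less 6.9 kcal/mol makes -57.5 kcal/mol, where ωB97M-V/def2-TZVP gives -57.8 kcal/mol, 0.3 kcal/mol away, inside the margin.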